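As drawn, `C[C:2]([CH:7]=[CH2:3])=[CH2:6].C[CH:5]=[S:9]>>C[C:2]1=[CH:7][CH2:3][C@@H:5](C)[S:9][CH2:6]1` puts a methyl group on C5, the carbon of the thiocarbonyl group, and another methyl group on C2, next to the methylene end C6 of the diene, while the other methylene end, C3, has the hydrogen-bearing C7 beside it. As drawn, from left to right, this step is a hetero-Diels-Alder reaction of a diene with a thiocarbonyl compound. On the left stand two molecules: `[CH2:3]=[CH:7][C:2](=[CH2:6])C`, the diene, with its double bonds C3-C7 and C2-C6, and `C[CH:5]=[S:9]`, thioacetaldehyde, with its double bond C5-S9. On the right stands one molecule, `C[C:2]1=[CH:7][CH2:3][C@@H:5](C)[S:9][CH2:6]1`, a six-membered ring of five carbons and one sulfur, with C5 now a stereocentre in the configuration drawn. Two bonds form: C3-C5 is a new bond between two carbons, and C6-S9 is a new bond between carbon and sulfur. C5-S9 drops to a single bond. C3-C7 drops to a single bond, and C2-C6 drops to a single bond. C7-C2 rises to a double bond, the one double bond of the ring as drawn. The transition state carries the label exo, with the methyl group on C5 as the reference group. The geometries, the harmonic frequencies and the energies all come from one level, B3LYP-D3(BJ)/def2-SVP in the gas phase; in this class two molecules become one; both reaction energies are differences between the separate, relaxed molecules of the two sides, product side less reactant side. The electronic reaction energy of this step, -41.7 kcal/mol, becomes -37.0 kcal/mol with zero-point energy: the correction amounts to +4.7 kcal/mol. Joining two molecules into one turns part of their free motion into vibrations; each vibration holds zero-point energy even at absolute zero, and the product side carries more of that energy: the surplus is the correction. Taking every class together, over 30,156 computed steps in which two molecules become one, none larger than 28 non-hydrogen atoms, the median of the corrections is +4.5 kcal/mol and four in five fall between +3.4 kcal/mol and +5.6 kcal/mol; where no class is known, the rule by the count of molecules serves: add 4.5 kcal/mol to the electronic reaction energy and keep a margin of 1.1 kcal/mol. That margin comes from the classes counted, most of them cycloadditions, and holds less often outside them. Narrowed to this class (160 counted steps) the median correction is +3.9 kcal/mol and four in five fall between +3.1 kcal/mol and +4.7 kcal/mol; this step lies at the upper end of that range. The class's rule gives a further step's reaction energy with zero-point energy as its electronic reaction energy plus 3.9 kcal/mol, and its margin is 0.8 kcal/mol, that range's farthest reach from its median, which covers at least four in five of the counted steps; such a margin covers the correction alone and says nothing of how accurate either reaction energy is. This step by the count of molecules: -37.2 kcal/mol, against -37.0 kcal/mol from the calculation, a gap of 0.2 kcal/mol, inside the count's margin of 1.1 kcal/mol. Worked with the class's median, -41.7 kcal/mol plus 3.9 kcal/mol comes to -37.8 kcal/mol, which lies 0.8 kcal/mol from the computed -37.0 kcal/mol, inside the class's margin of 0.8 kcal/mol; the nearer estimate is the one by the count of molecules.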